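One new bond has to be made in `N#C[C:4](=[CH2:3])[CH-:6][N+:7]#[C:1]C(F)F>>N#C[C:4]1=[CH:6][N:7]=[C:1](C(F)F)[CH2:3]1`, and that bond is C1-C3; nothing in the drawing has to break outright. C3 is the methylene end of the double bond to C4, and C4 carries the cyano group. C1 carries the difluoromethyl group and is drawn with a triple bond to N7. The chain runs C3, C4, C6, N7, C1, so joining its two ends closes a five-membered ring. Other bonds change in the drawing as well: C4-C3 drops to a single bond, C6-C4 rises to a double bond, and C1-N7, drawn triple in the open form, is drawn double in the ring. The formal minus charge on C6 and the formal plus charge on N7 are both gone in the neutral product `N#CC1=CN=C(C(F)F)C1`.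

The step drawn here, read from left to right, is a 1,5-electrocyclisation of a C-vinyl nitrile ylide.

Anyone planning this ring closure wants two answers. How high is the barrier to closing C1-C3? And how far does that number differ from one level of theory to another?

The saddle point and the minima on both sides were optimised at B3LYP-D3(BJ)/def2-SVP, and each of the other levels is a single point on those structures. Unless something else is named, an energy here is an electronic energy at B3LYP-D3(BJ)/def2-SVP in the gas phase and a barrier is counted from the reactant at its lowest located minimum.

Take the shifts before the barriers themselves, starting with the smaller-named of the two triple-zeta-style basis sets in the calculation. In electronic energy in the gas phase, the change from B3LYP-D3(BJ)/def2-SVP to ωB97X-D/6-311+G(d,p)//B3LYP-D3(BJ)/def2-SVP moves the barrier, counted from the reactant at its lowest located minimum, by 0.4 kcal/mol: the two values count as about the same. Now the second single-point level. In electronic energy in the gas phase, the change from B3LYP-D3(BJ)/def2-SVP to ωB97X-D/def2-TZVP//B3LYP-D3(BJ)/def2-SVP moves the barrier, counted from the reactant at its lowest located minimum, by 0.1 kcal/mol: the two values count as about the same.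

A shift leaves open how high the barrier actually stands, so the heights come next, in the same order. Closing the ring from `C=C(C#N)[CH-][N+]#CC(F)F` takes a 12.5 kcal/mol barrier above the reactant at its lowest located minimum, in electronic energy at B3LYP-D3(BJ)/def2-SVP in the gas phase. The first set of single points gives a 12.1 kcal/mol barrier above the reactant at its lowest located minimum, in electronic energy at ωB97X-D/6-311+G(d,p)//B3LYP-D3(BJ)/def2-SVP in the gas phase. The second set gives a 12.6 kcal/mol barrier above the reactant at its lowest located minimum, in electronic energy at ωB97X-D/def2-TZVP//B3LYP-D3(BJ)/def2-SVP in the gas phase.

What about the far end of the path, the closed ring set against the open starting material? The optimisation level itself gives a -46.3 kcal/mol reaction energy between the reactant and the product, each at its lowest located minimum, in electronic energy at B3LYP-D3(BJ)/def2-SVP in the gas phase. The first set of single points gives a -53.1 kcal/mol reaction energy between the reactant and the product, each at its lowest located minimum, in electronic energy at ωB97X-D/6-311+G(d,p)//B3LYP-D3(BJ)/def2-SVP in the gas phase. The second set gives a -52.0 kcal/mol reaction energy between the reactant and the product, each at its lowest located minimum, in electronic energy at ωB97X-D/def2-TZVP//B3LYP-D3(BJ)/def2-SVP in the gas phase.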